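`C=C[CH2:8][CH2:9][O:2][C:6](C)=[O:7]`

The ring of six atoms at the saddle point runs through C8, C9, O2, C6, O7 and H8, in this reaction: `C=C[CH2:8][CH2:9][O:2][C:6](C)=[O:7]>>C=C[CH:8]=[CH2:9].C[C:6](=[O:2])[OH:7]`. As drawn, from left to right, this step is an ester pyrolysis (syn elimination of an acid from a carboxylic or carbonic ester).

Left side, one molecule: `C=CCCOC(C)=O`, butenyl acetate, an acetate ester whose alcohol part is a four-carbon chain with a terminal double bond. Right side, two molecules: butadiene, `C=CC=C`, and acetic acid, `CC(=O)O`.

Now the reacting atoms, one by one. C6 is the carbonyl carbon of the ester group; it carries a methyl group, the carbonyl oxygen O7 and the ester oxygen O2. O2 links C6 to C9. C9 is a methylene carbon: two hydrogens, plus its bonds to O2 and C8. C8 is also a methylene carbon: it holds H8, one further hydrogen and the vinyl group. So the vinyl group stands directly on a reacting atom, and its own double bond is drawn the same on both sides. The methyl group on C6 is likewise drawn the same on both sides, now as the methyl group of the acid.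

Then the bond changes. One new bond forms: H8-O7, which puts H8 on the carbonyl oxygen of the ester. Two bonds break: H8-C8 and C9-O2. Breaking C9-O2 takes the acetate unit off the chain, and breaking H8-C8 takes a hydrogen from the neighbouring carbon. Three further bonds stay in place and change their order. C8-C9 rises to a double bond. O2-C6 rises to a double bond, and C6-O7 drops to a single bond. The two oxygens therefore swap roles around C6: O2, the ester oxygen of the reactant, is the carbonyl oxygen of the acid, and O7, the carbonyl oxygen of the reactant, is the hydroxyl oxygen carrying H8. In the diene, C8 has one hydrogen and is joined by a single bond to the carbon of the old vinyl group, and C9 is a methylene end.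

A bond's progress is the share made of its change in Wiberg bond order from end to end of the path; the energies, electronic, in the gas phase, at B3LYP-D3(BJ)/def2-SVP, count from the minimum at the reactant end of the path. The step has a barrier of 45.3 kcal/mol and a reaction energy of +7.5 kcal/mol. The saddle point in numbers: H8-O7 1.27 Å (bond order 0.40), H8-C8 1.36 Å (bond order 0.42) and C9-O2 1.89 Å (bond order 0.45). There the three forming and breaking bonds have come 52% of their way on the mean; in its class, 54 steps computed alike, the median is 53% and eight of ten lie between 50% and 55%: this step lies inside that span. Up to a reaction energy of +9.6 kcal/mol, their median, these steps make up the less uphill half, with saddle points at a median of 52%; the other half at 54%: in this class the two halves do not part clearly; this step is of the less uphill half. The 87 classes computed alike, cut in three by their median reaction energies: in the most downhill third (-107.9 kcal/mol to -31.5 kcal/mol) the classes' saddle points lie at a median of 27%, in the middle third at 39%, in the third at the uphill end (-9.5 kcal/mol to +39.7 kcal/mol) at 51%; this step's class, at +9.6 kcal/mol, is of the last third; for related steps textbooks know this direction, the more downhill the earlier the saddle point, as the Hammond postulate.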